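On seeing the two structures, the forecaster thought of a four-centre exchange across a carbonyl group. The reaction is `O=[C:2](O)[NH2:5].N[CH:7]=[O:4]>>N[CH:7]([O:4][C:2](=O)O)[NH2:5]`, and partner A is `N[CH:7]=[O:4]`, which bears O4 and C7, and partner B is `[NH2:5][C:2](=O)O`, which bears C2 and N5. As drawn, N5-C7 forms, C2-O4 forms and C2-N5 breaks, and the reacting atoms C2, N5, C7 and O4 close a ring of four atoms at the transition state.

The forecaster reasoned that the electrons would have to move around this small ring in one motion, and it reasoned that the overlap of the orbitals would be poor. Exchanges of this kind were, in the forecaster's view, among the costliest closed-shell steps. The forecaster argued that the lone pair of N5 would be shared with the neighbouring carbonyl group, so that C2-N5 should cost more to break than a plain single bond. It thought that the hydroxyl group and the carbonyl oxygen on C2 could take up some of the positive character expected to develop there. The forecaster reasoned that the amino group on C7 would feed electron density into the formyl carbonyl, that this should help O4 in its attack on C2, and that it should hinder C7 in receiving N5. The barrier was therefore expected to be costly. For the geometry, the forecaster pictured a stretched C2-N5 and a still long C2-O4, and it expected the two to be of like maturity. The forecaster assumed a step with little energy change either way, so it expected a transition state in the middle of the path.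

The calculation locates a saddle point with a single imaginary frequency of 472i cm-1, and the path runs in one stage. The geometry comes next. For the new carbon-oxygen contact the optimised structure has a C2-O4 distance of 1.68 Å at the transition state, to be set beside a C2-O4 distance of 1.33 Å at the product end of the path. On this length, the blind forecast of 1.85 Å for C2-O4 at the transition state is 0.17 Å longer than the calculated value. The bond of partner B that is given up shows a C2-N5 distance of 1.57 Å, against a C2-N5 distance of 1.34 Å at the reactant end of the path. The blind forecast of 1.95 Å for C2-N5 at the transition state is 0.38 Å longer than the calculated value. The third contact of the ring is found with an N5-C7 distance of 1.75 Å.

For the energies a convention is needed: energies are given in electronic energy at ωB97M-V/def2-TZVP//B3LYP-D3(BJ)/def2-SVP in the gas phase, unless something else is named, and a barrier is counted from the separated molecules. The cost of reaching the saddle point can be divided between the two molecules: the 22.0 kcal/mol of electronic energy to distort partner A, the 36.1 kcal/mol of electronic energy to distort partner B and the electronic interaction energy of -9.0 kcal/mol between them add up to the barrier of 49.1 kcal/mol in electronic energy above the separated molecules at B3LYP-D3(BJ)/def2-SVP in the gas phase. At the level of the convention the computed climb is a barrier of 49.3 kcal/mol in electronic energy above the separated molecules at ωB97M-V/def2-TZVP//B3LYP-D3(BJ)/def2-SVP in the gas phase. As to the height, the blind forecast of 47.0 kcal/mol for the barrier in electronic energy above the separated molecules at ωB97M-V/def2-TZVP//B3LYP-D3(BJ)/def2-SVP in the gas phase lies 2.3 kcal/mol under the calculated value.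

What remains is how far the bonds have come, and here by bond order is meant the Wiberg bond order in the IAO basis, by charge the IAO charge, at B3LYP-D3(BJ)/def2-SVP. In these terms N5-C7 stands at 58% of its change in bond order at the transition state, C2-O4 stands at 47% of its change in bond order and C2-N5 stands at 41% of its change in bond order. The three forming and breaking bonds have made 49% of their change in bond order on average. Regarding the place of the saddle point on the path, the blind forecast that the transition state would be central holds: the transition state is central.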